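Look at the step as drawn, `C/[N:2]=[N+:1](\C)[N-:7]C(=O)C(F)(F)F.N#C[C:8](C#N)=[CH2:3]>>C[N:2]1[N:1](C)[N:7](C(=O)C(F)(F)F)[C:8](C#N)(C#N)[CH2:3]1`, and begin with the groups on the reacting atoms. One molecule holds a chain of three nitrogen atoms, N2, N1 and N7. N2 carries a methyl group and is joined by a double bond to N1. N1, in the middle, carries another methyl group and a formal positive charge. N7, at the other end, carries the formal negative charge and the trifluoroacetyl group, whose carbonyl carbon is bonded directly to N7.

The other molecule is an alkene. What sits on its two carbons? C3 is a methylene end with two hydrogens and no other substituent. C8 carries both cyano groups, so all the substituents of that molecule stand on one carbon.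

Which atoms can bond to each other? The two ends of the nitrogen chain, N2 and N7, and the two ends of the double bond, C3 and C8. There are two ways to pair them, and the product as drawn tells you which one this step takes: the methylene carbon C3 ends up on N2, the nitrogen with the methyl group, and C8 with its cyano groups ends up on N7, the nitrogen with the trifluoroacetyl group. So N2-C3 forms and N7-C8 forms, both in the same step.

And the double bonds? N2-N1 drops to a single bond and C3-C8 drops to a single bond. The formal charges on N1 and N7 are gone in the product, where each atom of the chain is a neutral nitrogen with three single bonds. What do you get? The product as drawn, `CN1CC(C#N)(C#N)N(C(=O)C(F)(F)F)N1C`, holds a five-membered ring of three nitrogens and two carbons.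

How high is the barrier on the way to that product?

No structure was relaxed in a solvent: each number there rests on single points at the gas-phase geometries and is set against the gas phase; energies are electronic, at B3LYP-D3(BJ)/def2-SVP, the barrier counted from the complex of the two partners; 0.5 kcal/mol or less counts as about the same. The calculation gives this step a barrier of 15.5 kcal/mol in the gas phase. The conductor-like model lowers the barrier by 6.1 kcal/mol in acetonitrile and lowers it by 3.0 kcal/mol in toluene. SMD lowers the barrier by 7.0 kcal/mol in acetonitrile and lowers it by 2.7 kcal/mol in toluene. For acetonitrile SMD leaves the barrier 0.9 kcal/mol below the conductor-like model's, the larger of the two gaps between the models. In the product the trifluoroacetyl group on N7 and the two cyano groups on C8 stand on neighbouring ring atoms. Charges are IAO charges. The labelled atoms are the three chain nitrogens N1, N2 and N7 and the two alkene carbons C3 and C8: N2-C3 forms, N7-C8 forms, N2-N1 drops to a single bond, and C3-C8 drops to a single bond. At the transition state the labelled atoms bear 0.16 e less charge, signs aside, than at the reactant end of the path. Of every 100 steps computed alike whose labelled atoms bear over 0.10 e less charge, signs aside, at the transition state, acetonitrile in the conductor-like model lowers the barrier in 31, leaves it about the same in 35 and raises it in 34: this step is one of the 31 with the lower barrier; in SMD acetonitrile lowers this step's barrier.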